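The bonds that have to be made and broken go by the atom labels of this reaction: `CC[C:2](C)=[N+:9]=[N-:1].C[C:4]#[C:7]C=O>>CC[C@@:2]1(C)[N:9]=[N:1][C:7](C=O)=[C:4]1C`. As drawn, from left to right, this step is a 1,3-dipolar cycloaddition of a diazo compound to an alkyne.

Two bonds form: C2-C4 and N1-C7. Neither exists on the left of the arrow, where C2 and N1 stand in `CC[C:2](C)=[N+:9]=[N-:1]` and C4 and C7 stand in `C[C:4]#[C:7]C=O`, two separate molecules. No bond breaks outright; what gives way is bond order. C2-N9 is a double bond in the diazo compound and drops to a single bond in the product. C4-C7 is the triple bond of the alkyne and drops to a double bond in the product. N9-N1 is drawn as a double bond on both sides of the arrow, with formal charges on the left, plus on N9 and minus on N1, and none on the right.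

Now for what the reacting atoms carry. In the diazo compound the chain ends in N1, which is bonded to N9 alone, and N9 is bonded to C2. C2 carries a methyl group and an ethyl group, and it has no hydrogen. In the alkyne, C4 carries a methyl group and C7 carries an aldehyde group, whose carbonyl carbon is bonded directly to C7. The pairing as drawn joins C2 to the methyl-bearing C4, and the end nitrogen N1 to the aldehyde-bearing C7.

The new bonds close a ring that runs C2, N9, N1, C7, C4 and back to C2. In the product C2 has four single bonds, to the methyl group, the ethyl group, N9 and C4. Those are four different neighbours, and the product is drawn as one of its two mirror forms at C2. The ring's double bonds lie between N9 and N1 and between C7 and C4. The aldehyde group stays on C7 and the methyl group stays on C4.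

At the saddle point the reacting atoms form a ring of five atoms: C2, C4, C7, N1 and N9. C2-C4 and N1-C7 form in the same step.

At B3LYP-D3(BJ)/def2-SVP in the gas phase: electronic energies, counted from the complex of the two partners; a bond's progress is the share made of its change in Wiberg bond order between the path's two ends. The barrier comes to 11.4 kcal/mol, the reaction energy to -49.9 kcal/mol. The saddle point in numbers: C2-C4 2.18 Å (bond order 0.33) and N1-C7 2.47 Å (bond order 0.18). There the two forming bonds have come 24% of their way on the mean; in its class, 233 steps computed alike, the median is 27% and eight of ten lie between 23% and 30%: this step lies at the lower edge of that span, within a point of its end. Of these steps the half with a reaction energy of -44.0 kcal/mol or under has its saddle points at a median of 25%, the other half at 28%: in this class the bonds have come less far at the saddle points of the more downhill steps; this step is of the more downhill half. Beside two other classes computed alike, from the most downhill on, each with its median reaction energy and the median of how far the bonds have come at its saddle points: this step's own class, 233 steps: -44.0 kcal/mol, 27%; 165 steps of the kind a hetero-Diels-Alder reaction of a heterodiene with an alkene: -29.0 kcal/mol, 35%; 42 steps of the kind a Chugaev elimination: +2.6 kcal/mol, 45%. A next step of this step's class has 4 points to allow for around the class's median: eight of ten or more of its steps keep within that; less far the more downhill that next step is.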